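Two molecules stand at this fork, and they are the same for every path. The diene `CC[C:1]1=[CH:2][CH:3]=[CH:8]C1` is a five-membered ring with an ethyl group on C1, and C1-C2 and C3-C8 are its two double bonds. The aldehyde `FC(F)C[CH:6]=[O:7]` carries a difluoroethyl group on C6, the carbon of its carbonyl, and O7 is the carbonyl oxygen.

What has to be known at the outset? Which atoms can join. The ends of the diene are C1 and C8, the ends of the carbonyl are C6 and O7, and two bonds must form. That leaves two pairings. One is drawn as `CC[C:1]1=[CH:2][CH:3]=[CH:8]C1.FC(F)C[CH:6]=[O:7]>>CC[C@@:1]12C[C@@H:8]([CH:3]=[CH:2]1)[O:7][C@H:6]2CC(F)F`: C1-C6 forms and C8-O7 forms, the ortho pairing. The other is drawn as `CC[C:1]1=[CH:2][CH:3]=[CH:8]C1.FC(F)C[CH:6]=[O:7]>>CC[C@@:1]12C[C@@H:8]([CH:3]=[CH:2]1)[C@@H:6](CC(F)F)[O:7]2`: C8-C6 forms and C1-O7 forms, the meta pairing. Under both pairings C2-C3 rises to a double bond, C1-C2 and C3-C8 drop to a single bond, and C6-O7 drops to a single bond. The reacting atoms form a ring of six atoms at every transition state.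

Each pairing splits again by name, endo and exo, with the same bonds made. The drawn products differ in the configuration at C6: endo ortho gives `CC[C@]12C=C[C@H](C1)O[C@H]2CC(F)F`, exo ortho `CC[C@]12C=C[C@H](C1)O[C@@H]2CC(F)F`, endo meta `CC[C@]12C=C[C@H](C1)[C@@H](CC(F)F)O2` and exo meta `CC[C@]12C=C[C@H](C1)[C@H](CC(F)F)O2`.

That makes four paths, and three things stay open. How long are the new bonds at each transition state, and how far has each come? What barrier does each path have? What goes with those barriers?

To judge progress, a length needs a bond order beside it, and the bond orders are of Wiberg's kind, in the IAO basis, at B3LYP-D3(BJ)/def2-SVP. Start with the endo ortho path. The optimised structure has C1-C6 at 1.95 Å and C8-O7 at 2.07 Å at the transition state of the endo ortho path. There, C1-C6 has made 55% of its change in bond order, and C8-O7 has made 37% of its change in bond order.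

Does its exo partner look the same? The computed structure has C1-C6 at 2.02 Å and C8-O7 at 2.05 Å at the transition state of the exo ortho path. There, C1-C6 has made 52% of its change in bond order, and C8-O7 has made 38% of its change in bond order.

Now the meta pairing, where C6 goes to C8 and O7 goes to C1. Its endo member shows C8-C6 at 1.97 Å and C1-O7 at 2.13 Å at the transition state of the endo meta path. In that structure, C8-C6 has made 53% of its change in bond order, and C1-O7 has made 32% of its change in bond order. Its exo member shows C8-C6 at 1.96 Å and C1-O7 at 2.16 Å at the transition state of the exo meta path. In that structure, C8-C6 has made 53% of its change in bond order, and C1-O7 has made 30% of its change in bond order.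

Next the energies: what barrier does each path have? The level is ωB97M-V/def2-TZVP//B3LYP-D3(BJ)/def2-SVP in the gas phase, the energies are given in electronic energy and a barrier is counted from the separated molecules, unless something else is named. In rising order of the barrier in electronic energy above the separated molecules at ωB97M-V/def2-TZVP//B3LYP-D3(BJ)/def2-SVP in the gas phase: the endo meta path, 14.8 kcal/mol; the exo meta path, 16.2 kcal/mol; the endo ortho path, 18.9 kcal/mol; the exo ortho path, 20.0 kcal/mol.

Take the two meta paths as a pair. The endo meta path is favoured over the exo meta path, of the paths computed, and the barrier in electronic energy above the separated molecules at ωB97M-V/def2-TZVP//B3LYP-D3(BJ)/def2-SVP in the gas phase of the endo meta path lies 1.4 kcal/mol below that of the exo meta path. Across the pairings, the barrier in electronic energy above the separated molecules at ωB97M-V/def2-TZVP//B3LYP-D3(BJ)/def2-SVP in the gas phase of the endo ortho path lies 4.1 kcal/mol above that of the endo meta path. For the exo ortho path, the barrier in electronic energy above the separated molecules at ωB97M-V/def2-TZVP//B3LYP-D3(BJ)/def2-SVP in the gas phase of the exo ortho path lies 5.2 kcal/mol above that of the endo meta path.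

What kind of transition state stands on these paths? The transition state is central in all four paths. Which new bond is further along on each meta path? At the transition state of the endo meta path, C8-C6 is further along than C1-O7. At the transition state of the exo meta path, C8-C6 is further along than C1-O7. And on the endo ortho path? C1-C6 is further along than C8-O7 at the transition state of the endo ortho path.

A sceptic also asks what the method behind the geometries says of the meta pair. It comes to an 11.6 kcal/mol barrier in electronic energy above the separated molecules at B3LYP-D3(BJ)/def2-SVP in the gas phase on the endo meta path. Beside that stands a 13.0 kcal/mol barrier in electronic energy above the separated molecules at B3LYP-D3(BJ)/def2-SVP in the gas phase on the exo meta path.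

Now the products. In rising order of the reaction energy in electronic energy between the separate, relaxed molecules of the two sides at ωB97M-V/def2-TZVP//B3LYP-D3(BJ)/def2-SVP in the gas phase: the endo meta path, -17.0 kcal/mol, and the exo meta path, -16.6 kcal/mol, about the same; the endo ortho path, -14.2 kcal/mol, and the exo ortho path, -13.9 kcal/mol, about the same. Does the reaction energy go along with the barrier here? Among the four paths, in every pair that differs in both, the lower barrier in electronic energy above the separated molecules at ωB97M-V/def2-TZVP//B3LYP-D3(BJ)/def2-SVP in the gas phase goes with the lower reaction energy between the separate, relaxed molecules of the two sides; in two further pairs the barrier differs though the reaction energy does not.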